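What sits at the reacting atoms in `C[N+:6](C)([O-:2])[CH2:9]/[CH:8]=[CH:3]/c1ccc(F)cc1>>C[N:6](C)[O:2][C@H:3](c1ccc(F)cc1)[CH:8]=[CH2:9]`? You find N6 carrying two methyl groups and a formal positive charge, and O2 on N6 bearing a formal negative charge. The fourth group on N6 is the methylene carbon C9, which is joined to C8. C8 is double-bonded to C3, and C3 carries one hydrogen and a para-fluorophenyl ring. As drawn, from left to right, this step is a [2,3]-Meisenheimer rearrangement of an allylic amine oxide. Which bonds change between these atoms? C3-O2 forms and C9-N6 breaks. C8-C9 rises to a double bond, and C3-C8 drops to a single bond. What is new in the product, then? You now have a terminal double bond, with C9 as its methylene end. The formal charges are gone, and N6 bears the two methyl groups and O2. C3 now bears O2, the para-fluorophenyl ring, one hydrogen and C8, and it is drawn as a stereocentre. Barriers from the reactant at its lowest located minimum, in electronic energy, in the gas phase, on geometries optimised at B3LYP-D3(BJ)/def2-SVP. This step's barrier reads 22.3 kcal/mol at M06-2X/def2-TZVP and 20.5 kcal/mol at ωB97M-V/def2-TZVP, a move by -1.8 kcal/mol. For that change the class's median is -1.5 kcal/mol over 33 steps computed alike; eight of ten lie between -1.9 kcal/mol and +0.2 kcal/mol; this step lies inside that span. Here the allowance outweighs the class's median move, -1.5 kcal/mol; take the barrier at M06-2X/def2-TZVP of a next step computed alike and add the median of its class; the barrier at ωB97M-V/def2-TZVP should lie within 1.7 kcal/mol of that: in the class itself that held for eight of ten or more of the steps. If nothing is added, this step's barrier at M06-2X/def2-TZVP is 1.8 kcal/mol off the one at ωB97M-V/def2-TZVP; with the median added the sum reads 20.8 kcal/mol and misses by 0.3 kcal/mol: within the allowance. This step is one of the 33 steps counted.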